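Let us put the two molecules on the board, `O[CH2:4]O` and `C=[C:1]=[CH:9][CH:2]=[CH2:7]`. In the first, C4 carries two hydroxyl groups, the hydrogen H4 and a second hydrogen. In the second, C1 is the central carbon of an allene unit, with a methylene end on one side and C9 on the other. C9 is joined to C2, and C2 carries the methylene end C7. The product on the right of the arrow is `C=[C:1](/[CH:9]=[CH:2]\[CH3:7])[CH:4](O)O`.

Now we compare the two sides atom by atom. H4 has left C4 and sits on C7, which is now a methyl group. C4 has kept both hydroxyl groups and its second hydrogen, and it is now attached to C1. Two bonds form, C7-H4 and C4-C1, and one breaks, C4-H4. Along the carbon chain, C1-C9 drops to a single bond, C9-C2 rises to a double bond, and C7-C2 drops to a single bond. All of this belongs to the same step, and at its saddle point the reacting atoms C4, H4, C7, C2, C9 and C1 form a ring of six atoms.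

We have one set of geometries to work with. The saddle point and the minima on both sides were optimised at B3LYP-D3(BJ)/def2-SVP, and every other level on our board is a single point on those geometries. What, then, does each of those levels do to the barrier of this step? And how high is the barrier at each one?

Unless something else is named, an energy here is an electronic energy at B3LYP-D3(BJ)/def2-SVP in the gas phase, and a barrier is counted from the separated molecules.

We begin with the dispersion term: at B3LYP-D3(BJ)/def2-SVP, in electronic energy, the D3(BJ) dispersion term lowers the barrier, counted from the separated molecules, by 6.9 kcal/mol. Now the next level on the board: going from B3LYP-D3(BJ)/def2-SVP to M06-2X/def2-TZVP//B3LYP-D3(BJ)/def2-SVP, in electronic energy in the gas phase, raises the barrier, counted from the separated molecules, by 7.4 kcal/mol. For the remaining level, going from B3LYP-D3(BJ)/def2-SVP to ωB97M-V/def2-TZVP//B3LYP-D3(BJ)/def2-SVP, in electronic energy in the gas phase, raises the barrier, counted from the separated molecules, by 7.4 kcal/mol.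

Those are the shifts, and we turn to the barriers themselves, in the same order of levels. The geometry's own level carries a barrier in electronic energy above the separated molecules at B3LYP-D3(BJ)/def2-SVP in the gas phase that comes to 47.4 kcal/mol. With the dispersion term left out, we have a barrier in electronic energy above the separated molecules at B3LYP/def2-SVP//B3LYP-D3(BJ)/def2-SVP in the gas phase that comes to 54.3 kcal/mol. Next on the board comes a barrier in electronic energy above the separated molecules at M06-2X/def2-TZVP//B3LYP-D3(BJ)/def2-SVP in the gas phase that comes to 54.8 kcal/mol. The remaining level carries a barrier in electronic energy above the separated molecules at ωB97M-V/def2-TZVP//B3LYP-D3(BJ)/def2-SVP in the gas phase that comes to 54.8 kcal/mol.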